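`CC[N:7]=[N+:1]=[N-:5].COC(=O)[C:2]#[C:8]C(F)(F)F`

Which bonds have to be made, and which have to give way, among N7, N1, N5, C2 and C8? Read them off the reaction as drawn: `CC[N:7]=[N+:1]=[N-:5].COC(=O)[C:2]#[C:8]C(F)(F)F>>CC[n:7]1[n:1][n:5][c:2](C(=O)OC)[c:8]1C(F)(F)F`. On the left you have two molecules. One is ethyl azide, `CCN=[N+]=[N-]`, a chain of three nitrogens with the ethyl group on one end atom. The other is an alkyne, `COC(=O)C#CC(F)(F)F`, and each of its two triply bonded carbons carries a substituent. On the right stands one molecule, the triazole `CCn1nnc(C(=O)OC)c1C(F)(F)F`. As drawn, from left to right, this step is a 1,3-dipolar cycloaddition of an azide to an alkyne.

Now walk along the labels. In the azide, N7 carries the ethyl group, N1 is the middle nitrogen with the formal positive charge, and N5 is the terminal nitrogen with the formal negative charge. In the alkyne, C2 and C8 are the two triply bonded carbons.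

What has to form? Two bonds. N7-C8 joins the nitrogen bearing the ethyl group to one alkyne carbon, and N5-C2 joins the terminal nitrogen to the other.

What has to break? As drawn, nothing comes apart: N7, N1 and N5 are still a connected chain on the right, and C2 and C8 are still bonded to each other. Three bonds change their order, and in each of them the order goes down: N7-N1, N1-N5 and C8-C2.

What do the reacting atoms bear? C8 carries the trifluoromethyl group. C2 carries the methyl ester group, attached through its carbonyl carbon. N7 keeps its ethyl group, and N1 and N5 carry no substituent on either side of the arrow.

Can you see how the alkyne is oriented? Its two ends differ, so the drawing commits to one pairing: the nitrogen with the ethyl group goes to the carbon with the trifluoromethyl group, and the terminal nitrogen goes to the carbon with the ester.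

Now count the ring of the product: N7, N1, N5, C2 and C8, five atoms. Going round it, the ethyl group on N7 stands next to the trifluoromethyl group on C8, and that group stands next to the ester on C2.

At the saddle point, the reacting atoms form a ring of five atoms. At B3LYP-D3(BJ)/def2-SVP in the gas phase: electronic energies, counted from the complex of the two partners; a bond's progress is the share made of its change in Wiberg bond order between the path's two ends. 14.3 kcal/mol up to the saddle point, -72.3 kcal/mol from end to end of the path. The saddle point has N7-C8 at 2.07 Å (bond order 0.32) and N5-C2 at 2.29 Å (bond order 0.25). There the two forming bonds have come 22% of their way on the mean; in its class, 145 steps computed alike, the median is 22% and eight of ten lie between 21% and 24%: this step lies at that median. Halved at the median of their reaction energies, -66.6 kcal/mol, these steps show a median of 21% at the saddle points of the more downhill half and of 22% in the other half: within a point of each other: in this class the two halves do not part; this step is of the more downhill half. Beside two other classes computed alike, from the most downhill on, each with its median reaction energy and the median of how far the bonds have come at its saddle points: this step's own class, 145 steps: -66.6 kcal/mol, 22%; 251 steps of the kind a [2+2] cycloaddition of two ketenes to a 4-alkylidene beta-lactone (the diketene type): -30.8 kcal/mol, 33%; 158 steps of the kind a loss of carbon monoxide from a furan-2,3-dione to an alpha-oxoketene: +18.8 kcal/mol, 69%. A next step of this step's class has 2 points to allow for around the class's median: eight of ten or more of its steps keep within that.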